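`C[C-:5]([CH:6]=[CH2:8])[N+:1]#[C:2]C`

At what C2-C8 distance does the saddle point of this ring closure sit, and how high is it? Here is the step as drawn: `C[C-:5]([CH:6]=[CH2:8])[N+:1]#[C:2]C>>C[C:5]1=[CH:6][CH2:8][C:2](C)=[N:1]1`. As drawn, from left to right, this step is a 1,5-electrocyclisation of a C-vinyl nitrile ylide.

Reading the left side: C5 carries the formal negative charge, a methyl group and a vinyl group made of C6 and C8. N1 carries the formal positive charge and is triple-bonded to C2, which holds the second methyl group. C8 is a bare methylene end. The product `C[C:5]1=[CH:6][CH2:8][C:2](C)=[N:1]1` has a five-membered ring. On the way there C2-C8 forms, C5-C6 rises to a double bond, N1-C2 drops from a triple to a double bond and C6-C8 drops to a single bond, all in the same step.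

Open points for these notes: how long is the new bond at the saddle point, how far has it come, and what happens to the bonds of the chain? By bond order is meant the Wiberg bond order in the IAO basis, by charge the IAO charge, at B3LYP-D3(BJ)/def2-SVP. The optimised saddle point has a C2-C8 distance of 2.44 Å at the transition state. The product has a C2-C8 distance of 1.51 Å at the product end of the path. The new bond shows a C2-C8 bond order of 0.32 at the transition state, and C2-C8 has made 25% of its change in bond order. Along the chain the structure has a C6-C8 bond order of 1.58, a C5-C6 bond order of 1.32 and a C5-N1 bond order of 1.36.

Does charge shift between the two ends of the new bond? The calculation has C2 with a charge of -0.04 e at the reactant end of the path and C2 with a charge of 0.04 e at the transition state. The methylene end comes with C8 with a charge of -0.31 e at the reactant end of the path and C8 with a charge of -0.33 e at the transition state.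

Where between reactant and product does this structure lie? This is an early transition state, and along the path the bonds change in one stage.

Now the height. Unless something else is named, an energy here is a free energy (low modes after Grimme, 1 atm) at ωB97M-V/def2-TZVP on geometries from B3LYP-D3(BJ)/def2-SVP in the gas phase, and a barrier is counted from the reactant at its lowest located minimum. With the saddle point and the minima on both sides kept as optimised at B3LYP-D3(BJ)/def2-SVP, the barrier in free energy (low modes after Grimme, 1 atm) above the reactant at its lowest located minimum in the gas phase comes to 13.4 kcal/mol at B3LYP-D3(BJ)/def2-SVP, 12.2 kcal/mol at B3LYP-D3(BJ)/6-31G(d), 12.8 kcal/mol at M06-2X/6-311+G(d,p), 12.9 kcal/mol at M06-2X/6-31G(d) and 10.2 kcal/mol at ωB97M-V/def2-TZVP. And with a continuum around the molecule? Going from the gas phase to the SMD (solvation model based on density) continuum model of acetonitrile at B3LYP-D3(BJ)/def2-SVP, in electronic energy, moves the barrier, counted from the reactant at its lowest located minimum, by 0.4 kcal/mol, which counts as about the same.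

Where does the step end? Its end point comes with a reaction energy of -49.1 kcal/mol in free energy (low modes after Grimme, 1 atm) between the separate, relaxed molecules of the two sides at ωB97M-V/def2-TZVP//B3LYP-D3(BJ)/def2-SVP in the gas phase.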